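The forecaster thought first of a methyl group shifting over a three-carbon frame in a single step. The forecaster reasoned that such a shift of a saturated alkyl carbon would be orbitally disfavoured, so it expected the barrier to be costly. It reasoned further that the migrating methyl would bridge its old and its new partner through two stretched partial bonds. The forecaster argued that neither partner could stabilise the methyl strongly. The forecaster judged that the product would give up the conjugation of the reactant, so it expected the product to be the less stable side. From that the forecaster inferred that the transition state should be late, and that the forming bond should come out a little shorter than the breaking one.

Now my own reading of the structures, for later. The reactant is `C/[CH:4]=[C:9](\C)[C:5](=O)[CH3:1]` and the product is `C[CH:4]([C:9](C)=[C:5]=O)[CH3:1]`. In the reactant the methyl carbon C1 sits on the carbonyl carbon C5, and C5 is bonded to C9, which is double-bonded to C4. In the product C1 sits on C4. Between the two pictures C1-C4 forms and C1-C5 breaks. C5-C9 rises to a double bond, and C9-C4 drops to a single bond. The reacting atoms C1, C4, C9 and C5 make up a four-membered ring at the saddle point.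

Geometry of that ring comes next. The calculation gives 2.23 Å for C1-C4 and 2.10 Å for C1-C5 at the transition state. For everything about bonding below, bond orders are Wiberg bond orders in the IAO basis and charges are IAO charges, at B3LYP-D3(BJ)/def2-SVP on the data set's geometries. The methyl carbon is tied to both partners, with a C1-C4 bond order of 0.41 at the transition state and a C1-C5 bond order of 0.42. The backbone shows a C5-C9 bond order of 1.42 and a C9-C4 bond order of 1.28. On each bond's share of its change: C1-C4 stands at 41% of its change in bond order, and C1-C5 stands at 58% of its change in bond order. Averaged, the two forming and breaking bonds have made 49% of their change in bond order on average. The calculation also gives a synchronicity of 0.82 at the transition state. For the charges it gives -0.53 e on C1 at the transition state, next to 0.37 e on C5 and 0.03 e on C4.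

Then the energies, and a note on conventions: the level is B3LYP-D3/TZVP in the gas phase and the energies are given in electronic energy, unless something else is named; a barrier is counted from the reactant as the data set optimised it on its own. The energies are the RGD1 data set's own, at B3LYP-D3/TZVP; the set assigned the saddle point to this reaction with a trained classifier and reports no path followed from it at a DFT level; bond orders and charges are ours, at B3LYP-D3(BJ)/def2-SVP on the data set's geometries. For the forward direction the calculation gives an 82.9 kcal/mol barrier in electronic energy at B3LYP-D3/TZVP in the gas phase (above the reactant as the data set optimised it on its own). Between the two sides it gives a reaction energy of 9.3 kcal/mol in electronic energy at B3LYP-D3/TZVP in the gas phase (between the molecules of the two sides, each as the data set optimised it on its own). For the way back it gives a reverse barrier of 73.6 kcal/mol in electronic energy at B3LYP-D3/TZVP in the gas phase (above the product as the data set optimised it on its own).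

Verdicts, item by item. On the barrier: the blind forecast of 68.0 kcal/mol for the barrier in electronic energy at B3LYP-D3/TZVP in the gas phase (above the reactant as the data set optimised it on its own) lies 14.9 kcal/mol under the calculated value. On the position of the transition state: the blind forecast that the transition state would be late does not hold: this is a central transition state. On the forming bond: the blind forecast of 2.05 Å for C1-C4 at the transition state is 0.18 Å shorter than the calculated value. On the breaking bond: the forecast of 2.12 Å for C1-C5 is 0.02 Å longer than the calculated value and counts as a hit.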